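`CS[C:7](=[S:4])[O:6][CH2:1][CH2:9]C(F)(F)F>>CS[C:7]([SH:4])=[O:6].FC(F)(F)[CH:9]=[CH2:1]`

`CS[C:7](=[S:4])[O:6][CH2:1][CH2:9]OC(C)=O>>CS[C:7]([SH:4])=[O:6].CC(=O)O[CH:9]=[CH2:1]`

The pair shown is made of two reactions of a single class: from left to right as drawn, a Chugaev elimination each time.

Both reactions have one molecule on the left-hand side and two on the right-hand side, and they share the same named atoms. On the left-hand side, C7 carries a methylthio group, a double bond to S4 and a single bond to O6. O6 is bonded to C1, C1 is bonded to C9, and C9 bears H9. On the right-hand side stand a molecule made up of the methylthio group, C7, O6, S4 and H9, and an alkene built on C1 and C9. H9-S4 forms as a new bond, while H9-C9 and C1-O6 are lost. O6-C7 rises to a double bond, C7-S4 drops to a single bond, and C9-C1 rises to a double bond. The one group that is changed is a trifluoromethyl group in the 3,3,3-trifluoropropyl member and an acetoxy group, bound through its oxygen, in the 2-acetoxyethyl member. On both sides of each reaction this group stands directly on C9, an atom whose bonds change, and next to C1, another such atom.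

Both reaction energies are defined alike: the difference between the separate, relaxed molecules of the two sides, with the left-hand side subtracted; lower means more negative or less positive, and a lower member is named only where the two differ by more than 1.0 kcal/mol; the same structures, optimised at B3LYP-D3(BJ)/def2-SVP, are used for both kinds of energy, and the harmonic frequencies come from that level; the four reaction energies are computed at B3LYP-D3(BJ)/def2-SVP for the gas phase; the conditions behind a free energy are an ideal gas at 1 atm for each molecule, and 298.15 K; one molecule ends as two in both reactions: translation and rotation are gained at the cost of vibration, a gain of entropy that the free energy counts and the electronic energy does not.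

The 3,3,3-trifluoropropyl member's reaction energy in electronic energy amounts to 17.1 kcal/mol, the 2-acetoxyethyl member's to 13.7 kcal/mol: a difference of 3.4 kcal/mol, and the 2-acetoxyethyl member lies lower.

In free energy the reaction energy of the 3,3,3-trifluoropropyl member is -0.6 kcal/mol and that of the 2-acetoxyethyl member -4.6 kcal/mol; the two differ by 4.0 kcal/mol, with the 2-acetoxyethyl member the lower.

Subtracting the 3,3,3-trifluoropropyl member's reaction energy from the 2-acetoxyethyl member's gives the energy of a formal exchange: the 2-acetoxyethyl member's reaction forwards, the 3,3,3-trifluoropropyl member's backwards.

On going from electronic energy to free energy the reaction energy of the 3,3,3-trifluoropropyl member shifts by -17.7 kcal/mol, the one of the 2-acetoxyethyl member by -18.3 kcal/mol; the difference between the two changes by 0.6 kcal/mol, from -3.4 kcal/mol to -4.0 kcal/mol.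

The count for this class covers 75 pairs built from 92 reactions: this change of the kind of energy shifts a reaction energy by 18.4 kcal/mol and the difference within a pair by 0.6 kcal/mol, median sizes; in eight pairs out of ten the difference changes by at most 0.9 kcal/mol; 61 pairs can be ranked in electronic energy, and in free energy the ranking is unchanged in 57, reversed in none and lost, as too close, in 4; this pair was itself counted.

Given a further pair from this class, take the difference in free energy to be its value in electronic energy: within 0.9 kcal/mol of that value eight times out of ten; of the 61 ranked pairs the ranking survives in 57; single reaction energies are shifted at least twice as much, 18.4 kcal/mol against 0.6 kcal/mol in the median; agreement between the two settings is counted; the accuracy of the harmonic treatment is a separate matter.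

The rule, applied to this pair, misses by 0.6 kcal/mol, within the 0.9 kcal/mol allowed; the ranking is the same both times: the 2-acetoxyethyl member lies lower in electronic energy and in free energy.

How often such an estimate holds was counted on some computed cases of the class; for further cases it may hold less often.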